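Frontier orbital energies open this case, and the two molecules need names for that: partner A is `CC(C)/[CH:3]=[N+:5]1/CCC(=O)[N-:8]1`, which bears C3, N5 and N8, and partner B is `[CH2:1]=[O:4]`, which bears C1 and O4. The calculation places the HOMO of partner A at -6.0 eV at B3LYP-D3(BJ)/def2-SVP and the LUMO of partner A at -1.4 eV at B3LYP-D3(BJ)/def2-SVP. Beside them stand the HOMO of partner B at -7.4 eV at B3LYP-D3(BJ)/def2-SVP and the LUMO of partner B at -1.3 eV at B3LYP-D3(BJ)/def2-SVP. Which pairing of an occupied orbital with an empty one has the narrower gap? Here, the gap from the HOMO of partner B to the LUMO of partner A at B3LYP-D3(BJ)/def2-SVP, 6.0 eV, is larger than the gap from the HOMO of partner A to the LUMO of partner B at B3LYP-D3(BJ)/def2-SVP, 4.7 eV.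

The step as drawn is `CC(C)/[CH:3]=[N+:5]1/CCC(=O)[N-:8]1.[CH2:1]=[O:4]>>CC(C)[C@H:3]1[N:5]2CCC(=O)[N:8]2[CH2:1][O:4]1`.

As drawn, from left to right, this step is a 1,3-dipolar cycloaddition of an azomethine imine to a carbonyl group.

The structures show what has to happen. In partner A, C3 carries an isopropyl group and a hydrogen, and it is double-bonded to N5, the ring nitrogen with the formal positive charge. N5 is bonded directly to N8, the ring nitrogen with the formal negative charge, and N8 is also bonded to the carbonyl carbon of the ring. In partner B, C1 carries two hydrogens and is double-bonded to O4. Two bonds form, C3-O4 and N8-C1. C3-N5 drops to a single bond, and O4-C1 drops to a single bond. The product as drawn holds two fused five-membered rings. This leaves several questions open. How long are the new bonds at the saddle point, and how far has each come? Which partner gives up electrons? What does it cost to bend each partner into shape, and how high is the barrier?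

The calculation's saddle point shows C3-O4 at 2.06 Å and N8-C1 at 1.88 Å at the transition state. The two new bonds end the path with C3-O4 measuring 1.42 Å at the product end of the path and N8-C1 measuring 1.45 Å.

Progress needs a definition: the bond orders are of Wiberg's kind, in the IAO basis and the charges are IAO charges, at B3LYP-D3(BJ)/def2-SVP. For the forming bonds, the bond order of N8-C1 at the transition state, 0.52, is larger than that of C3-O4, 0.31. In terms of progress, C3-O4 has made 31% of its change in bond order at the transition state, and N8-C1 has made 50% of its change in bond order. The two bonds that end as single bonds show a bond order of 1.43 for C3-N5 and a bond order of 1.43 for O4-C1. Across the forming pair, on average the two forming bonds stand at 40% of their change in bond order, with a synchronicity of 0.77 at the transition state. Where does this point lie on the path? The transition state is central, and along the path the bonds change in one stage.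

Now the flow of electrons. Partner A has given up 0.22 e of charge at the transition state, and partner B has taken up 0.22 e of charge at the transition state. Within partner B, the calculation sets a charge of -0.41 e on O4 at the reactant end of the path beside a charge of -0.51 e on O4 at the transition state.

Energies enter here, and unless something else is named, an energy here is an enthalpy at ωB97M-V/def2-TZVP on geometries from B3LYP-D3(BJ)/def2-SVP in the gas phase and a barrier is counted from the complex of the two partners. As for the cost of bending the partners, the electronic distortion energy of partner A at B3LYP-D3(BJ)/def2-SVP in the gas phase, 17.7 kcal/mol, is larger than that of partner B, 12.2 kcal/mol. Against this stands an electronic interaction energy of -30.5 kcal/mol between the two distorted partners at the transition state at B3LYP-D3(BJ)/def2-SVP in the gas phase.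

How high is the barrier? The computed answer is a 9.8 kcal/mol barrier in enthalpy above the complex of the two partners at ωB97M-V/def2-TZVP//B3LYP-D3(BJ)/def2-SVP in the gas phase. And where does the step end? The path closes with a reaction energy that comes to -20.9 kcal/mol in enthalpy between the minima at the two ends of the path at ωB97M-V/def2-TZVP//B3LYP-D3(BJ)/def2-SVP in the gas phase.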